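Look at the two structures as drawn, `Fc1ccc([C@@H:3]2[CH2:7][CH:2]=[N:9]2)cc1` and `COC(OC)[C@@H:3]1[CH2:7][CH:2]=[N:9]1`. Each is a four-membered ring of three carbons and one nitrogen, with a carbon-nitrogen double bond in it. What differs? Just the group on C3: a 4-fluorophenyl group in one member, a dimethoxymethyl group in the other. Where does that group sit relative to the reacting atoms? Directly on one of them. You can follow the step in the 4-fluorophenyl member: `Fc1ccc([C@@H:3]2[CH2:7][CH:2]=[N:9]2)cc1>>Fc1ccc(/[CH:3]=[N:9]/[CH:2]=[CH2:7])cc1`. In both members C7-C3 breaks, C7-C2 rises to a double bond, N9-C3 rises to a double bond, and C2-N9 drops to a single bond. So C3 goes from a saturated ring carbon to an imine carbon that still bears the group.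

What would you predict from that alone? The forecaster reasoned that a group able to conjugate with the orbital developing on C3 would stabilise the transition state. It expected the aryl ring to delocalise that orbital over its carbons. The forecaster judged that the saturated acetal carbon could not conjugate with C3 and that its oxygens would withdraw electron density. The forecaster concluded that the 4-fluorophenyl member would have the lower barrier and guessed the size of the gap.

Energies are given in electronic energy at ωB97M-V/def2-TZVP//B3LYP-D3(BJ)/def2-SVP in the gas phase, unless something else is named, and a barrier is counted from the reactant at its lowest located minimum. The blind forecast that the 4-fluorophenyl member would have the lower barrier holds: the barrier in electronic energy above the reactant at its lowest located minimum at ωB97M-V/def2-TZVP//B3LYP-D3(BJ)/def2-SVP in the gas phase for the dimethoxymethyl member, 36.2 kcal/mol, is higher than that for the 4-fluorophenyl member, 29.4 kcal/mol. Now the gap. The blind forecast of 4.0 kcal/mol for the gap by which the 4-fluorophenyl member would lie below the other, both barriers taken in electronic energy above the reactant at its lowest located minimum at ωB97M-V/def2-TZVP//B3LYP-D3(BJ)/def2-SVP in the gas phase, came out 2.8 kcal/mol too small. Read from one member to the other, the barrier in electronic energy above the reactant at its lowest located minimum at ωB97M-V/def2-TZVP//B3LYP-D3(BJ)/def2-SVP in the gas phase of the dimethoxymethyl member lies 6.8 kcal/mol above that of the 4-fluorophenyl member.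

What do you find at each transition state? By bond order is meant the Wiberg bond order in the IAO basis, by charge the IAO charge, at B3LYP-D3(BJ)/def2-SVP. The transition state is central in both members. Next, look at the two carbons of the breaking bond, C3 with its group and C7 in the ring. The two members are about the same in the charge on C7 and the charge on C3, all at the transition state. Where does each step end? The reaction energy in electronic energy between the separate, relaxed molecules of the two sides at ωB97M-V/def2-TZVP//B3LYP-D3(BJ)/def2-SVP in the gas phase for the 4-fluorophenyl member, -9.6 kcal/mol, is lower than that for the dimethoxymethyl member, -2.9 kcal/mol. Finally, set the two barriers side by side once again: the barrier in electronic energy above the reactant at its lowest located minimum at B3LYP-D3(BJ)/def2-SVP in the gas phase for the 4-fluorophenyl member, 25.5 kcal/mol, is lower than that for the dimethoxymethyl member, 33.8 kcal/mol.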